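As someone who makes molecules, I want one number for a step, and a calculation offers several. Start with the drawing: `C[C:6]1(C)[C:8](=O)[CH:4]=[C:9]1c1ccccc1>>C[C:6](C)=[C:9](c1ccccc1)[CH:4]=[C:8]=O`. C6 carries two methyl groups. C8 is the carbonyl carbon, bonded to C6 on one side and to C4 on the other. C4 carries one hydrogen and is double-bonded to C9. C9 carries the phenyl ring and is bonded back to C6. The reactant has a four-membered ring. Reading from left to right, C8-C6 breaks. C8-C4 rises to a double bond, C9-C6 rises to a double bond, and C4-C9 drops to a single bond. The product is an open chain: the two methyl groups now sit on a carbon double-bonded to the phenyl-bearing C9, and C8 has double bonds to both C4 and its oxygen.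

The step drawn here, read from left to right, is an electrocyclic ring opening of a cyclobutenone to a vinylketene.

How high is the climb to the saddle point? Which kind of energy is meant when a single barrier is quoted? From which starting point is it counted?

One ground rule comes first: barriers are counted from the reactant at its lowest located minimum; unless something else is named they are given in electronic energy, in the gas phase, at ωB97M-V/def2-TZVP//B3LYP-D3(BJ)/def2-SVP. On that footing, the calculation finds a 31.2 kcal/mol barrier in electronic energy above the reactant at its lowest located minimum at ωB97M-V/def2-TZVP//B3LYP-D3(BJ)/def2-SVP in the gas phase.

Now go through the kinds of energy in turn. Zero-point energy is the vibrational energy that a molecule keeps even in its lowest state. Including that term, the step shows a 29.5 kcal/mol barrier in electronic energy with zero-point energy above the reactant at its lowest located minimum at ωB97M-V/def2-TZVP//B3LYP-D3(BJ)/def2-SVP in the gas phase. Enthalpy is the next kind, and here the computed value is a 29.4 kcal/mol barrier in enthalpy above the reactant at its lowest located minimum at ωB97M-V/def2-TZVP//B3LYP-D3(BJ)/def2-SVP in the gas phase. Free energy follows, with a 29.7 kcal/mol barrier in free energy (harmonic, 1 atm) above the reactant at its lowest located minimum at ωB97M-V/def2-TZVP//B3LYP-D3(BJ)/def2-SVP in the gas phase. Put as a correction, going from electronic energy to free energy (harmonic, 1 atm) at B3LYP-D3(BJ)/def2-SVP in the gas phase lowers the barrier, counted from the reactant at its lowest located minimum, by 1.5 kcal/mol. Handling the low modes after Grimme yields a 29.6 kcal/mol barrier in free energy (low modes after Grimme, 1 atm) above the reactant at its lowest located minimum at ωB97M-V/def2-TZVP//B3LYP-D3(BJ)/def2-SVP in the gas phase.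

The standard state is the last thing to change. The harmonic treatment then comes to a 29.7 kcal/mol barrier in free energy (harmonic, 1 M) above the reactant at its lowest located minimum at ωB97M-V/def2-TZVP//B3LYP-D3(BJ)/def2-SVP in the gas phase. The Grimme treatment comes to a 29.6 kcal/mol barrier in free energy (low modes after Grimme, 1 M) above the reactant at its lowest located minimum at ωB97M-V/def2-TZVP//B3LYP-D3(BJ)/def2-SVP in the gas phase.

That leaves the starting point. This step has one molecule going in, with no second partner to consider. The minimum at the reactant end of the path is a starting point of its own, and the calculation counts a 31.2 kcal/mol barrier in electronic energy above the minimum at the reactant end of the path at ωB97M-V/def2-TZVP//B3LYP-D3(BJ)/def2-SVP in the gas phase.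

Where does the step lead? The step has a reaction energy of 3.8 kcal/mol in electronic energy between the minima at the two ends of the path at ωB97M-V/def2-TZVP//B3LYP-D3(BJ)/def2-SVP in the gas phase. The geometry level has a reaction energy of 2.9 kcal/mol in electronic energy between the minima at the two ends of the path at B3LYP-D3(BJ)/def2-SVP in the gas phase.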